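`CCC(=O)[C:8]#[N+:3][N-:1]C.COC(=O)[C:4]#[N:6]`

Two bonds have to be made here, C8-N6 and N1-C4, and none is drawn as breaking: `CCC(=O)[C:8]#[N+:3][N-:1]C.COC(=O)[C:4]#[N:6]>>CCC(=O)[c:8]1[n:3][n:1](C)[c:4](C(=O)OC)[n:6]1`. As drawn, from left to right, this step is a 1,3-dipolar cycloaddition of a nitrile imine to a cyano group.

Take the reactants atom by atom. One of them is `CCC(=O)[C:8]#[N+:3][N-:1]C`. In it C8 bears a carbonyl group, and the carbonyl carbon bears an ethyl group. C8 is drawn with a triple bond to N3, and N3 is bonded to N1. N3 carries a positive formal charge, while N1 carries a negative formal charge and a methyl group. C8 and N1 are thus the two ends of an open chain of three atoms, with N3 in the middle.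

The other reactant is `COC(=O)[C:4]#[N:6]`. Here C4 is drawn with a triple bond to N6, and the ester group stands on C4. C4 and N6 are the two ends of that triple bond. C8 takes N6 and N1 takes C4, so C8, N3, N1, C4 and N6 close into one ring.

The product, `CCC(=O)[c:8]1[n:6][c:4](C(=O)OC)[n:1](C)[n:3]1`, has a five-membered ring with two carbons and three nitrogens in it. The carbonyl group stays on C8, the ester group stays on C4, and N1 keeps its methyl group. N3 and N6 carry no substituent, and the formal charges on N3 and N1 are gone as drawn. C8-N3 and N6-C4 are drawn as triple bonds on the left and as ring bonds on the right.

Now the terms of the count: energies are given in electronic energy at B3LYP-D3(BJ)/def2-SVP in the gas phase and a barrier is counted from the complex of the two partners, unless something else is named, and the bond orders are of Wiberg's kind, in the IAO basis.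

Where on the path does the transition state lie? The transition state is reached at 32% of the stretch of the path in which the bonds change.

How do the pairs C8 and N6, N1 and C4 stand at that place? 32% into the stretch of the path in which the bonds change, the electronic energy at B3LYP-D3(BJ)/def2-SVP in the gas phase stands at 10.8 kcal/mol above the complex of the two partners; C8-N6 is 2.15 Å long (bond order 0.26), N1-C4 is 2.23 Å long (0.21).

How high is the barrier at this saddle point? The calculation gives a 10.8 kcal/mol barrier at B3LYP-D3(BJ)/def2-SVP in the gas phase, in electronic energy, above the complex of the two partners, with a 12.4 kcal/mol barrier at ωB97M-V/def2-TZVP//B3LYP-D3(BJ)/def2-SVP in the gas phase, in electronic energy, above the complex of the two partners beside it.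

How much of the change in bond order have the two forming bonds made at the saddle point? At the transition state the two forming bonds stand, on average, at 18% of their change in bond order; under 40% counts as early and over 60% as late, so it is early; the per cent of the stretch measures something else, the place on the way. The path runs in one stage.

What do C8-N6 and N1-C4 look like at a point past the saddle point? 98% into the stretch of the path in which the bonds change, the electronic energy at B3LYP-D3(BJ)/def2-SVP in the gas phase stands at 56.9 kcal/mol below the complex of the two partners; C8-N6 is 1.42 Å long (bond order 1.24), N1-C4 is 1.43 Å long (1.18).

The point at 98% of that stretch is not the path's end: its energy stands 21.5 kcal/mol above the minimum at the product end of the path. The step as a whole has a reaction energy of -78.4 kcal/mol at B3LYP-D3(BJ)/def2-SVP in the gas phase, in electronic energy, between the minima at the two ends of the path.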